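`O=C1CC[N+:8](=[CH2:6])[N-:1]1.C[CH:2]=[CH2:3]>>C[C@@H:2]1[N:1]2C(=O)CC[N:8]2[CH2:6][CH2:3]1` is the methyl member, and `O=C1CC[N+:8](=[CH2:6])[N-:1]1.CNC(=O)[CH:2]=[CH2:3]>>CNC(=O)[C@@H:2]1[N:1]2C(=O)CC[N:8]2[CH2:6][CH2:3]1` is the methylcarbamoyl member.

Taken from left to right as drawn, each of the two reactions is a 1,3-dipolar cycloaddition of an azomethine imine to an alkene.

Common to both reactions is the azomethine imine `O=C1CC[N+:8](=[CH2:6])[N-:1]1`, a five-membered ring in which N1 is bonded to a carbonyl carbon and bears the formal negative charge, while N8 bears the formal positive charge and the double bond to the methylene carbon C6. On the left-hand side it stands beside an alkene with the double bond C3-C2, C3 being the terminal methylene carbon: `C[CH:2]=[CH2:3]` in the methyl member and `CNC(=O)[CH:2]=[CH2:3]` in the methylcarbamoyl member. The right-hand side of each reaction is one molecule, `C[C@@H:2]1[N:1]2C(=O)CC[N:8]2[CH2:6][CH2:3]1` for the methyl member and `CNC(=O)[C@@H:2]1[N:1]2C(=O)CC[N:8]2[CH2:6][CH2:3]1` for the methylcarbamoyl member, with two five-membered rings that share the N1-N8 bond. The new ring runs N1, C2, C3, C6, N8. Two bonds form, C6-C3 and N1-C2. C6-N8 drops to a single bond, C3-C2 drops to a single bond, and the formal charges on N1 and N8 are gone. The one group that is changed stands on C2 on both sides of each reaction: a methyl group in the methyl member, and a methylcarbamoyl group, joined through its carbonyl carbon, in the methylcarbamoyl member. That places it directly on an atom whose bonds change.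

For both members the reaction energy is taken between the separate, relaxed molecules of the two sides, right-hand side less left-hand side; the four numbers rest on the structures optimised at B3LYP-D3(BJ)/def2-SVP; neither the kind of energy nor the medium changes: each number is an electronic reaction energy in the gas phase; reaction energies are ranked with their signs, the more negative being the lower, and not ranked at 1.0 kcal/mol or less apart.

For the reaction energy at M06-2X/def2-TZVP the calculation returns -43.9 kcal/mol for the methyl member and -46.3 kcal/mol for the methylcarbamoyl member; the two differ by 2.4 kcal/mol, with the methylcarbamoyl member the lower.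

At ωB97M-V/def2-TZVP the reaction energy of the methyl member is -46.7 kcal/mol and that of the methylcarbamoyl member -49.5 kcal/mol; the two differ by 2.8 kcal/mol, with the methylcarbamoyl member the lower.

The difference, the methylcarbamoyl member's reaction energy less the methyl member's, is what a formal exchange would cost or give: the methylcarbamoyl member's reaction forwards together with the methyl member's backwards.

On going from M06-2X/def2-TZVP to ωB97M-V/def2-TZVP the reaction energy of the methyl member shifts by -2.8 kcal/mol, the one of the methylcarbamoyl member by -3.2 kcal/mol; that takes the difference from -2.4 kcal/mol to -2.8 kcal/mol: a change of 0.4 kcal/mol.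

From 303 reactions of this class 288 pairs were formed and counted: a pair's difference changes by a median of 0.2 kcal/mol, against 2.9 kcal/mol for a reaction energy alone, both as sizes; in eight pairs out of ten the change is 0.5 kcal/mol or less; ranking is possible at M06-2X/def2-TZVP for 196 pairs: at ωB97M-V/def2-TZVP the ranking comes out the same in 187, opposite in none, too close to call in 9; this pair is one of the pairs counted for the class.

If a pair is a new one of this class, take the difference as it stands at M06-2X/def2-TZVP and use that value at ωB97M-V/def2-TZVP: eight pairs out of ten stay within 0.5 kcal/mol; the lower member stays the lower in 187 of 196 pairs that can be ranked; one reaction energy alone shifts by 2.9 kcal/mol in the median, at least double the 0.2 kcal/mol of a difference; agreement between the two settings is counted; the accuracy of either level is a separate matter.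

Held against that rule, this pair's difference changes by 0.4 kcal/mol, within the rule's 0.5 kcal/mol; at M06-2X/def2-TZVP as at ωB97M-V/def2-TZVP, the lower reaction energy belongs to the methylcarbamoyl member.

How often such an estimate holds was counted on some computed cases of the class; for further cases it may hold less often.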